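Which bonds change when two molecules of the same ketene join in `C[C:2](C)=[C:7]=O.C[C:8](C)=[C:3]=O>>C[C:2]1(C)[C:7](=O)[C:8](C)(C)[C:3]1=O`, and what barrier does the calculation give for this step? As drawn, from left to right, this step is a [2+2] cycloaddition of two ketenes to a cyclobutane-1,3-dione.

The two reactants are one molecule drawn twice, labelled `C[C:2](C)=[C:7]=O` and `C[C:8](C)=[C:3]=O`. Two methyl groups sit on C2, and two methyl groups sit on C8. Neither of these carbons bears a hydrogen. C2 is double-bonded to C7, and C8 is double-bonded to C3. C7 and C3 each have a double bond to carbon on one side and a double bond to oxygen on the other, and those two double bonds are all that they carry. The four reacting carbons are of two kinds: C2 and C8 bear methyl groups, C7 and C3 bear oxygen.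

Two bonds form in this step, and each joins one molecule to the other. C2, the methyl-bearing carbon of one ketene, bonds to C3, the oxygen-bearing carbon of its partner, and C2-C3 is a new bond. C8 bonds to C7 in the same way, and C7-C8 is the other new bond. Each new bond therefore links a carbon of one kind to a carbon of the other kind. C2-C7 drops to a single bond, and C8-C3 drops to a single bond. The two carbon-oxygen double bonds stand on both sides of the arrow, and no atom leaves or joins.

New in `C[C:2]1(C)[C:7](=O)[C:8](C)(C)[C:3]1=O` is the four-membered ring of C2, C7, C8 and C3. C2 and C8 each bear two methyl groups and two ring bonds, C7 and C3 are ring carbonyl carbons, and C2 and C8 stand between them on either side.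

Gas phase, electronic energies, barriers from the separated molecules; the geometries come from B3LYP-D3(BJ)/def2-SVP. 23.0 kcal/mol at B3LYP/def2-SVP, 14.9 kcal/mol at B3LYP-D3(BJ)/def2-SVP: this step's barrier moves by -8.1 kcal/mol between the two. Of its class 99 steps are computed alike: for them that move has a median of -6.1 kcal/mol, and eight of ten lie between -8.0 kcal/mol and -4.8 kcal/mol: this step lies under the lower end of that span. The barrier at B3LYP/def2-SVP with the class's median added came within 1.9 kcal/mol of the barrier at B3LYP-D3(BJ)/def2-SVP in eight of ten or more of these steps: allow for as much on a next step of the class. On this step itself 23.0 kcal/mol with the median added gives 16.9 kcal/mol, 2.0 kcal/mol from the 14.9 kcal/mol at B3LYP-D3(BJ)/def2-SVP: outside that allowance.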